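`O=[c:6]1[o:8][c:7](-c2ccc(Oc3ccccc3)o2)[n:5][s:3]1`

Let us look at the board and at what sits around the reacting atoms. The ring has five members: S3, C6, O8, C7 and N5. C6 carries a carbonyl oxygen and stands between S3 and O8. C7 stands between O8 and N5, and it carries a furan ring, which in turn bears a phenoxy group on its far side. S3 is joined to N5, and that closes the ring.

Here is the step as drawn: `O=[c:6]1[o:8][c:7](-c2ccc(Oc3ccccc3)o2)[n:5][s:3]1>>O=[C:6]=[O:8].c1ccc(Oc2ccc([C:7]#[N+:5][S-:3])o2)cc1`

As drawn, from left to right, this step is a loss of carbon dioxide from a 1,3,4-oxathiazol-2-one to a nitrile sulfide.

Reading across the arrow, C7-O8 breaks and S3-C6 breaks. C6 and O8 leave with the carbonyl oxygen as carbon dioxide, and C7, N5 and S3 stay on the furan ring.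

Next we take the forecaster's reading of these structures. The forecaster reasoned that no bond forms here, so the path should run in one stage without an intermediate. The forecaster judged the long polarizable S3-C6 to be the weak link of the ring. It thought that conjugation at C7 would give C7-O8 some double-bond character. So S3-C6 should stretch first, with C7-O8 lagging. The forecaster pictured very stable carbon dioxide set against a high-energy nitrile sulfide, and it concluded that the transition state should sit roughly midway. The forecaster assumed that the furan on C7 should lower the barrier a little, and it judged that ring fragmentations of this type should need a thermal push.

Now we walk the path from the reactant end. Unless something else is named, an energy here is an electronic energy at B3LYP-D3(BJ)/def2-SVP in the gas phase, and a barrier is counted from the minimum at the reactant end of the path. By bond order is meant the Wiberg bond order in the IAO basis.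

We keep our eyes on C7-O8 and S3-C6: 2% into the stretch of the path in which the bonds change, the electronic energy at B3LYP-D3(BJ)/def2-SVP in the gas phase stands at 9.7 kcal/mol above the minimum at the reactant end of the path; C7-O8 is 1.45 Å long (bond order 0.94), S3-C6 is 1.83 Å long (0.99).

Where does the transition state lie? The transition state comes at 44% of the stretch of the path in which the bonds change. The blind forecast that the transition state would be central holds: the two breaking bonds have made 58% of their change in bond order at the transition state, on average: by that measure (under 40% early, over 60% late) it is central; where it lies on the way, in per cent of the stretch, is another measure.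

How high is that saddle point? We find a barrier in electronic energy above the minimum at the reactant end of the path at ωB97M-V/def2-TZVP//B3LYP-D3(BJ)/def2-SVP in the gas phase that comes to 39.6 kcal/mol. Beside it the calculation places a barrier in electronic energy above the minimum at the reactant end of the path at B3LYP-D3(BJ)/def2-SVP in the gas phase that comes to 32.2 kcal/mol. The blind forecast of 31.0 kcal/mol for the barrier in electronic energy above the minimum at the reactant end of the path at B3LYP-D3(BJ)/def2-SVP in the gas phase lies 1.2 kcal/mol under the calculated value and counts as a hit.

Do the two breaking bonds change together or one after the other? The blind forecast that S3-C6 would change before C7-O8 along the path does not hold: along the path C7-O8 changes before S3-C6. Along the stretch, C7-O8 is half changed at 28% of the stretch of the path in which the bonds change, and S3-C6 is half changed at 52% of that stretch.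

For the shape of the whole path, the blind forecast that the path would run in one stage holds: along the path the bonds change in one stage.

We return to C7-O8 and S3-C6: 97% into the stretch of the path in which the bonds change, the electronic energy at B3LYP-D3(BJ)/def2-SVP in the gas phase stands at 16.9 kcal/mol above the minimum at the reactant end of the path; C7-O8 is 2.55 Å long (bond order 0.01), S3-C6 is 2.66 Å long (0.11).

At 97% of that stretch the path is not yet at its end: the energy there lies 9.7 kcal/mol above the minimum at the product end of the path. The calculation gives a 7.2 kcal/mol reaction energy in electronic energy between the minima at the two ends of the path at B3LYP-D3(BJ)/def2-SVP in the gas phase. On the same geometries the more reliable ωB97M-V/def2-TZVP gives this step a reaction energy of +17.8 kcal/mol.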